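`N#C[C:1]1=[CH:7]C[CH:8]=[CH:3]1.C[CH:4]=[O:5]`

The bonds change inside a ring of six atoms: C7, C1, C3 and C8 of the cyano-substituted cyclopentadiene `N#C[C:1]1=[CH:7]C[CH:8]=[CH:3]1`, plus C4 and O5 of acetaldehyde `C[CH:4]=[O:5]`. The cyano group stands on C1, next to C7. The diene has two ends, C7 and C8, and the aldehyde has two different atoms to offer them.

That gives the fork. On the two meta paths the new bonds are C7-C4 and C8-O5, as in `N#C[C:1]1=[CH:7]C[CH:8]=[CH:3]1.C[CH:4]=[O:5]>>C[C@H:4]1[C@@H:7]2C[C@@H:8]([CH:3]=[C:1]2C#N)[O:5]1`. On the two para paths the aldehyde is turned round, and the new bonds are C8-C4 and C7-O5, giving for example `C[C@H:4]1[O:5][C@@H:7]2C[C@H:8]1[CH:3]=[C:1]2C#N`. Each of these goes by an endo and an exo name, which makes four paths to four bicyclic ethers. In all of them C1-C3 rises to a double bond, while C1-C7, C3-C8 and C4-O5 drop to single bonds. What is open? How close have the partners come at each saddle point, which of the two new bonds has come further, how evenly do all the bonds change, and how high is each barrier?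

I start with the endo meta path. Its optimised saddle point has lengths of 1.98 Å for C7-C4 and 2.04 Å for C8-O5 at the transition state of the endo meta path. To speak of progress I need one convention: bond orders are Wiberg bond orders in the IAO basis, at B3LYP-D3(BJ)/def2-SVP. By that count, the two forming bonds have made 45% of their change in bond order on average at the transition state of the endo meta path.

The endo para path comes next, and its saddle point shows lengths of 2.07 Å for C8-C4 and 1.93 Å for C7-O5 at the transition state of the endo para path. Which new bond has come further there? In the calculation, at the transition state of the endo para path, C8-C4 and C7-O5 are about equally far along, and the two forming bonds have made 47% of their change in bond order on average at the transition state of the endo para path.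

The exo para structure has lengths of 2.06 Å for C8-C4 and 1.95 Å for C7-O5 at the transition state of the exo para path, and the two forming bonds have made 46% of their change in bond order on average.

The exo meta structure has lengths of 1.98 Å for C7-C4 and 2.07 Å for C8-O5 at the transition state of the exo meta path. Here at the transition state of the exo meta path, C8-O5 is less advanced than C7-C4, and the two forming bonds have made 44% of their change in bond order on average at the transition state of the exo meta path. As to where along the way these saddle points lie, the transition state is central in all four paths.

How evenly do the six bonds change in each case? The four paths line up as follows, in rising order of the synchronicity at the transition state: the exo meta path, 0.82, and the endo meta path, 0.85, about the same; the exo para path, 0.94, and the endo para path, 0.97, about the same.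

Now the energies, and one convention for them: what follows is electronic energy at ωB97M-V/def2-TZVP on geometries from B3LYP-D3(BJ)/def2-SVP in the gas phase wherever nothing else is named, with each barrier counted from the separated molecules. The endo meta path has a barrier of 22.3 kcal/mol in electronic energy above the separated molecules at ωB97M-V/def2-TZVP//B3LYP-D3(BJ)/def2-SVP in the gas phase on the endo meta path. The endo para path has a barrier of 21.7 kcal/mol in electronic energy above the separated molecules at ωB97M-V/def2-TZVP//B3LYP-D3(BJ)/def2-SVP in the gas phase on the endo para path. The exo para path comes to a barrier of 23.1 kcal/mol in electronic energy above the separated molecules at ωB97M-V/def2-TZVP//B3LYP-D3(BJ)/def2-SVP in the gas phase on the exo para path. The exo meta path shows a barrier of 23.8 kcal/mol in electronic energy above the separated molecules at ωB97M-V/def2-TZVP//B3LYP-D3(BJ)/def2-SVP in the gas phase on the exo meta path. Across the four, the computed values span a range of 2.1 kcal/mol between the lowest and the highest value of the barrier in electronic energy above the separated molecules at ωB97M-V/def2-TZVP//B3LYP-D3(BJ)/def2-SVP in the gas phase in the series.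

What does changing from endo to exo do within the para pair? Computed, from the endo para path to the exo para path the barrier in electronic energy above the separated molecules at ωB97M-V/def2-TZVP//B3LYP-D3(BJ)/def2-SVP in the gas phase goes up by 1.4 kcal/mol, from 21.7 kcal/mol to 23.1 kcal/mol. Between the two exo paths, the barrier in electronic energy above the separated molecules at ωB97M-V/def2-TZVP//B3LYP-D3(BJ)/def2-SVP in the gas phase on the exo meta path, 23.8 kcal/mol, and that on the exo para path, 23.1 kcal/mol, are about the same.

Do the products tell the four apart? For the ethers, in rising order of the reaction energy in electronic energy between the separate, relaxed molecules of the two sides at ωB97M-V/def2-TZVP//B3LYP-D3(BJ)/def2-SVP in the gas phase: the endo meta path, -11.5 kcal/mol, and the endo para path, -11.3 kcal/mol, and the exo meta path, -11.2 kcal/mol, and the exo para path, -11.2 kcal/mol, about the same.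

That leaves the two endo paths side by side: the barrier in electronic energy above the separated molecules at ωB97M-V/def2-TZVP//B3LYP-D3(BJ)/def2-SVP in the gas phase of the endo meta path and that of the endo para path lie 0.6 kcal/mol apart, which counts as about the same. As a verdict, the endo para path and the endo meta path lie too close to name a winner.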